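Student: For this alkyne and this azide, how long are the two new carbon-nitrogen bonds at the transition state, and how high does the barrier lie?

Tutor: Begin with the drawing: `O=C1C(OC(N1c1cc(c(Cl)cc1F)SC[C:4]#[CH:6])=O)=C(C)C.C1CCCC(C1)[N:5]=[N+:9]=[N-:3]>>C1(=C(C)C)OC(=O)N(c2c(F)cc(Cl)c(SC[c:4]3[n:5](C4CCCCC4)[n:9][n:3][cH:6]3)c2)C1=O`. The drawing shows a cycloaddition of an azide to a terminal alkyne that gives the 1,5-triazole.

Read the labels with care. In the substrate, C4 and C6 are the two alkyne carbons. C6 carries the hydrogen, and C4 carries the methylene group, which joins it through sulfur to the aryl ring. On that ring, chlorine stands next to the sulfur, and fluorine stands next to the nitrogen of a five-membered ring with two carbonyl groups and an exocyclic carbon-carbon double bond. In the cyclohexyl azide, N5 carries the cyclohexyl ring, N9 is the middle nitrogen and N3 is the terminal one. Both geometries and energies come from OrbMol v2, a neural network potential. The potential was fitted to ωB97M-V/def2-TZVPD. Energies and geometries both include a correction from a small network taught on like steps at the potential's target DFT level.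

Two bonds form: C6-N3 and C4-N5. The first joins the hydrogen-bearing carbon to the bare terminal nitrogen, and the second joins the two atoms that carry substituents. Do these two bonds look different at the transition state, or alike? C6-N3 at the saddle point, 2.12 Å, and C4-N5, 2.14 Å, are about the same. For scale, the computation gives C6-N3 at 1.35 Å at the path's end and C4-N5 at 1.36 Å at the product end of the path.

Lengths give one measure; for the other, GFN2-xTB supplied both the charges and the Wiberg bond orders. The two new bonds show a bond order of 0.29 for C6-N3 at the saddle and a bond order of 0.24 for C4-N5. And what of the bonds that were multiple in the reactants? The alkyne unit shows a bond order of 2.57 for C6-C4 in the transition state. The azide chain shows a bond order of 1.47 for N5-N9 and a bond order of 2.07 for N9-N3.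

Now for the energy. Values are gas-phase electronic energy, counted from the two partners' complex.

How large is the barrier? This step carries a barrier that comes to 26.4 kcal/mol. And where does the step finish, with the triazole ring closed? The optimised structures give an energy change of -71.5 kcal/mol between the two end minima. The start is one located arrangement of the partners, in one conformer, which need not be the lowest.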